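As someone who makes molecules, I start with what hangs on the reacting atoms in `COC(=O)C[N+:2](=[CH2:9])[O-:3].C1CC1[N:5]=[CH2:7]>>COC(=O)C[N:2]1[CH2:9][N:5](C2CC2)[CH2:7][O:3]1`. In `COC(=O)C[N+:2](=[CH2:9])[O-:3]` the nitrogen N2 carries the oxygen O3, the methylene carbon C9 and a side arm: one methylene group links N2 to a methyl ester. N2 bears the formal plus charge and O3 the formal minus charge. C9 carries two hydrogens and no other group. In `C1CC1[N:5]=[CH2:7]` the nitrogen N5 carries a cyclopropyl group, and C7 is a bare methylene end, doubly bonded to N5.

As drawn, from left to right, this step is a 1,3-dipolar cycloaddition of a nitrone to an imine.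

Two bonds form: C9-N5 and O3-C7. C9-N2 and N5-C7 each drop to a single bond. The product `COC(=O)C[N:2]1[CH2:9][N:5](C2CC2)[CH2:7][O:3]1` has a five-membered ring made of N2, C9, N5, C7 and O3, with the ester arm on N2 and the cyclopropyl group on N5.

The saddle point and the minima on both sides were optimised at B3LYP-D3(BJ)/def2-SVP, and every other level here is a single point on those geometries. At the saddle point the reacting atoms form a ring of five atoms, and the arrangement is endo. How high is the barrier for this step? What number does each other level give for the same structures? And what does each level say about the product side?

One convention for the energies: what follows is electronic energy at B3LYP-D3(BJ)/def2-SVP in the gas phase, with each barrier counted from the separated molecules, wherever nothing else is named. On that footing, the step has a barrier that comes to 4.2 kcal/mol above the separated molecules, in electronic energy at B3LYP-D3(BJ)/def2-SVP in the gas phase.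

Now the other levels, one at a time. The single point with the small basis set of the older style shows a barrier that comes to 12.0 kcal/mol above the separated molecules, in electronic energy at B3LYP/6-31G(d)//B3LYP-D3(BJ)/def2-SVP in the gas phase. Another functional yields a barrier that comes to 2.7 kcal/mol above the separated molecules, in electronic energy at PBE0-D3(BJ)/def2-SVP//B3LYP-D3(BJ)/def2-SVP in the gas phase. Two single points remain. The calculation has the first of them at a barrier that comes to 9.9 kcal/mol above the separated molecules, in electronic energy at ωB97X-D/def2-TZVP//B3LYP-D3(BJ)/def2-SVP in the gas phase. The second stands at a barrier that comes to 8.1 kcal/mol above the separated molecules, in electronic energy at ωB97M-V/def2-TZVP//B3LYP-D3(BJ)/def2-SVP in the gas phase.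

Now the product side, beginning with the level of the geometry, which has a reaction energy of -25.5 kcal/mol between the separate, relaxed molecules of the two sides, in electronic energy at B3LYP-D3(BJ)/def2-SVP in the gas phase. The next entry is a reaction energy of -20.4 kcal/mol between the separate, relaxed molecules of the two sides, in electronic energy at B3LYP/6-31G(d)//B3LYP-D3(BJ)/def2-SVP in the gas phase. After it comes a reaction energy of -33.2 kcal/mol between the separate, relaxed molecules of the two sides, in electronic energy at PBE0-D3(BJ)/def2-SVP//B3LYP-D3(BJ)/def2-SVP in the gas phase. The remaining two are a reaction energy of -25.9 kcal/mol between the separate, relaxed molecules of the two sides, in electronic energy at ωB97X-D/def2-TZVP//B3LYP-D3(BJ)/def2-SVP in the gas phase, and then a reaction energy of -28.8 kcal/mol between the separate, relaxed molecules of the two sides, in electronic energy at ωB97M-V/def2-TZVP//B3LYP-D3(BJ)/def2-SVP in the gas phase.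

Back to the barrier, with each level set against the one that supplied the structures. In electronic energy in the gas phase, the change from B3LYP-D3(BJ)/def2-SVP to B3LYP/6-31G(d)//B3LYP-D3(BJ)/def2-SVP raises the barrier, counted from the separated molecules, by 7.8 kcal/mol. For the next level, in electronic energy in the gas phase, the change from B3LYP-D3(BJ)/def2-SVP to PBE0-D3(BJ)/def2-SVP//B3LYP-D3(BJ)/def2-SVP lowers the barrier, counted from the separated molecules, by 1.5 kcal/mol. Then, in electronic energy in the gas phase, the change from B3LYP-D3(BJ)/def2-SVP to ωB97X-D/def2-TZVP//B3LYP-D3(BJ)/def2-SVP raises the barrier, counted from the separated molecules, by 5.7 kcal/mol. And for the remaining level, in electronic energy in the gas phase, the change from B3LYP-D3(BJ)/def2-SVP to ωB97M-V/def2-TZVP//B3LYP-D3(BJ)/def2-SVP raises the barrier, counted from the separated molecules, by 3.9 kcal/mol.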